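Question: how high is the barrier of `COC(=O)[c:4]1nc[cH:6][n:9][n:7]1.COB(OC)[C:3]#[CH:8]>>COB(OC)[c:3]1[c:4](C(=O)OC)nc[cH:6][cH:8]1.[N:9]#[N:7]` at each of the three levels of theory applied to its structures?

The six-membered ring of `COC(=O)[c:4]1nc[cH:6][n:9][n:7]1` holds three nitrogen atoms. C4 carries the methyl ester group and is bonded to N7 and to an unlabelled ring nitrogen. C6 carries a hydrogen and is bonded to N9, and N7 and N9 are bonded to each other. The alkyne `[CH:8]#[C:3]B(OC)OC` carries the dimethoxyboryl group on C3 and a hydrogen on C8.

Two bonds must form, C4-C3 and C6-C8, and two must break, C4-N7 and N9-C6. N7 and N9 leave as `N#N`. The new ring of `COB(OC)[c:3]1[cH:8][cH:6]cn[c:4]1C(=O)OC` keeps the boron group on C3, and the ester group stays on the neighbouring C4.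

As drawn, from left to right, this step is a Diels-Alder reaction of a triazine or pyridazine with an alkyne in which dinitrogen leaves in the same kinetic step. From the saddle point the path followed at this level leads down to the aromatic ring and N2 and passes the bicyclic adduct's geometry without stopping at a minimum.

The saddle point and the minima on both sides were optimised at B3LYP-D3(BJ)/def2-SVP in the gas phase, and each other level is a single point on those geometries. Two questions are open for each level: how high is the barrier, and what is the reaction energy?

What follows is electronic energy at B3LYP-D3(BJ)/def2-SVP in the gas phase wherever nothing else is named, with each barrier counted from the separated molecules. The calculation gives an 11.5 kcal/mol barrier in electronic energy above the separated molecules at B3LYP-D3(BJ)/def2-SVP in the gas phase. For the reaction, the corresponding figure is a -101.0 kcal/mol reaction energy in electronic energy between the separate, relaxed molecules of the two sides at B3LYP-D3(BJ)/def2-SVP in the gas phase.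

What do these questions yield at M06-2X/6-311+G(d,p)? On those geometries the calculation brings a 16.2 kcal/mol barrier in electronic energy above the separated molecules at M06-2X/6-311+G(d,p)//B3LYP-D3(BJ)/def2-SVP in the gas phase. The two sides of the reaction are separated by a -101.3 kcal/mol reaction energy in electronic energy between the separate, relaxed molecules of the two sides at M06-2X/6-311+G(d,p)//B3LYP-D3(BJ)/def2-SVP in the gas phase. How large is the shift in the barrier? Set against B3LYP-D3(BJ)/def2-SVP, M06-2X/6-311+G(d,p)//B3LYP-D3(BJ)/def2-SVP raises the barrier, counted from the separated molecules, by 4.7 kcal/mol, both in electronic energy in the gas phase.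

The remaining level is ωB97X-D/6-311+G(d,p), and the same questions apply. On the same geometries the step has an 18.9 kcal/mol barrier in electronic energy above the separated molecules at ωB97X-D/6-311+G(d,p)//B3LYP-D3(BJ)/def2-SVP in the gas phase. The two sides of the reaction are here separated by a -101.0 kcal/mol reaction energy in electronic energy between the separate, relaxed molecules of the two sides at ωB97X-D/6-311+G(d,p)//B3LYP-D3(BJ)/def2-SVP in the gas phase. And the shift in the barrier for this last case? Set against B3LYP-D3(BJ)/def2-SVP, ωB97X-D/6-311+G(d,p)//B3LYP-D3(BJ)/def2-SVP raises the barrier, counted from the separated molecules, by 7.4 kcal/mol, both in electronic energy in the gas phase.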